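Look with me at what sits on the reacting atoms, and keep the drawing in front of you: `FC(F)(F)[N+:2]([CH-:4][CH:6]=[CH2:9])=[CH2:7]>>FC(F)(F)[N:2]1[CH:4]=[CH:6][CH2:9][CH2:7]1`. On the left, N2 carries the trifluoromethyl group and a formal plus charge, and it is double-bonded to C7, a methylene end. Next to N2 stands C4, which bears one hydrogen and the formal minus charge. C4 is bonded to C6, and C6 is double-bonded to C9, the second methylene end. You can trace a chain of five atoms, C7, N2, C4, C6 and C9, with a methylene at each end of it. The step drawn here, read from left to right, is a 1,5-electrocyclisation of a C-vinyl azomethine ylide.

Now read the right-hand side. It is a five-membered ring of one nitrogen and four carbons, and the trifluoromethyl group is still on the nitrogen. The formal charges of the left-hand side are gone. C7-C9 is the new bond, and it closes the ring. N2-C7 drops to a single bond. C6-C9 drops to a single bond as well, and C4-C6 rises to a double bond. N2 stays bonded to C4, C7 and the carbon of the trifluoromethyl group. That makes C7 and C9 the pair of atoms to watch from here on.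

Two conventions before we walk the path. What follows is electronic energy at B3LYP-D3(BJ)/def2-SVP in the gas phase wherever nothing else is named, with each barrier counted from the minimum at the reactant end of the path. By bond order is meant the Wiberg bond order in the IAO basis, by charge the IAO charge.

Where do C7 and C9 stand near the start of the stretch? At 1% of the stretch of the path in which the bonds change the electronic energy at B3LYP-D3(BJ)/def2-SVP in the gas phase is 3.4 kcal/mol above the minimum at the reactant end of the path, with C7-C9 at 2.86 Å (bond order 0.25).

How high is the barrier on the way to the new ring? The calculation gives a 6.3 kcal/mol barrier in electronic energy above the minimum at the reactant end of the path at B3LYP-D3(BJ)/def2-SVP in the gas phase, and beside it a 4.7 kcal/mol barrier in electronic energy above the minimum at the reactant end of the path at ωB97M-V/def2-TZVP//B3LYP-D3(BJ)/def2-SVP in the gas phase.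

Where does the transition state lie? The transition state comes at 30% of the stretch of the path in which the bonds change. Judged by how far the bond change has come at the transition state, 27% (under 40% early, over 60% late), the transition state is early; the per cent of the stretch says where it lies on the way, which is another measure. Along the path the bonds change in one stage.

And where along the stretch does the new bond reach its midpoint? C7-C9 is half changed at 46% of the stretch of the path in which the bonds change.

Now you look at C7 and C9 once more. At 52% of the stretch of the path in which the bonds change the electronic energy at B3LYP-D3(BJ)/def2-SVP in the gas phase is 1.7 kcal/mol above the minimum at the reactant end of the path, with C7-C9 at 2.31 Å (bond order 0.66). At 52% of that stretch the path is not yet at its end: the energy there lies 51.5 kcal/mol above the minimum at the product end of the path. For the step as drawn, the calculation has a reaction energy of -49.8 kcal/mol in electronic energy between the minima at the two ends of the path at B3LYP-D3(BJ)/def2-SVP in the gas phase.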